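`Fc1ccc(/[CH:7]=[CH:5]/[O:9][CH2:4][CH:1]=[CH2:3])cc1`

A para-fluorophenyl ring sits directly on C7 of the vinyl unit, and an allyl chain sits on O9 at the other end of that unit, in the reaction `Fc1ccc(/[CH:7]=[CH:5]/[O:9][CH2:4][CH:1]=[CH2:3])cc1>>Fc1ccc([C@H:7]([CH2:3][CH:1]=[CH2:4])[CH:5]=[O:9])cc1`. The step drawn here, read from left to right, is a Claisen-type [3,3]-sigmatropic rearrangement of an allyl vinyl or allyl aryl ether, sulfide or amine.

The reactant is an allyl ether of an enol: O9 links C5, the oxygen-bearing carbon of the C7-C5 double bond, to C4, the methylene carbon of the allyl chain. C7 and C5 each carry one hydrogen, and the drawn double bond has the aryl ring and O9 trans across it. Along the allyl chain, C4 is joined to C1, which carries one hydrogen, and C1 is double-bonded to C3, a terminal methylene. Neither C5 nor any atom of the allyl chain bears a substituent beyond hydrogen, and the fluorine stands para to C7 on the ring, outside the reacting atoms.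

Six atoms take part, in the chain C7, C5, O9, C4, C1, C3. The new bond C7-C3 forms between the two ends of that chain, and O9-C4 breaks at its middle. The remaining four bonds change order: C5-O9 rises to a double bond, C4-C1 rises to a double bond, C7-C5 drops to a single bond and C1-C3 drops to a single bond. At the saddle point the reacting atoms form a ring of six atoms with the shape of a boat. The product is an aldehyde: C5 now bears the carbonyl oxygen O9, C7 is a stereocentre carrying hydrogen, the aryl ring, the formyl carbon C5 and the methylene C3, and C4 is the terminal methylene of a new vinyl end on C1.

Both barriers are electronic energies in the gas phase, counted from the reactant at its lowest located minimum, on geometries from B3LYP-D3(BJ)/def2-SVP. This step's barrier is 32.0 kcal/mol at B3LYP/def2-SVP and 29.3 kcal/mol at B3LYP-D3(BJ)/def2-SVP: it moves by -2.7 kcal/mol. In its class, 2,091 steps computed alike, the same change comes to -3.3 kcal/mol in the median and to between -5.2 kcal/mol and -1.6 kcal/mol in eight of ten: this step lies inside that span. What to allow for on a next step of this class computed alike: 1.9 kcal/mol around the barrier at B3LYP/def2-SVP with the class's median added, as in eight of ten or more of these steps. On this step itself 32.0 kcal/mol with the median added gives 28.7 kcal/mol, 0.6 kcal/mol from the 29.3 kcal/mol at B3LYP-D3(BJ)/def2-SVP: within that allowance.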